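Faced with `[H]/N=[CH:6]\[N:3](C)[CH:4]=[C:8]=N>>[H]/N=[C:8]1/[CH:4](/[CH:6]=N\[H])[N:3]1C`, the forecaster pictured a single migration of the carbon C6 from N3 to C4 coupled to closure of N3 onto C8.

The drawings can be read plainly. In the reactant, N3 carries the methyl group, C6 and C4. C6 is the carbon of an imine unit, with one hydrogen and a double bond to its own nitrogen. C4 holds one hydrogen and a double bond to C8, and C8 has a second double bond to the terminal nitrogen, so the chain ends in a cumulene. The drawn product has a three-membered ring of N3, C4 and C8. The methyl group stays on N3, C6 with its imine hangs on C4, and C8 bears an exocyclic imine. N3 has three neighbours in both drawings, with C8 taking the place of C6. Both terminal nitrogens keep their double bonds to carbon and their hydrogens. Reading one drawing against the other, two bonds form and one breaks: C6-C4 and N3-C8 form, while N3-C6 breaks. C4-C8 drops to a single bond.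

The forecaster reasoned that the lone pair on N3 would be turned against C8 as an electrophilic cumulene carbon. The forecaster expected that this closure would bend a conjugated fragment into a three-membered ring and would give up conjugation. The migrating carbon C6 should have to slide from N3 to C4 in a bridged and electron-deficient arrangement. The forecaster judged that this carbon should be a poor migrating group, since a bond to an imine nitrogen would leave it little capacity to stabilise a bridge. The forecaster concluded that all of these costs should enter the barrier. The forecaster inferred that the transition state should be late and should resemble the product. It expected N3-C6 to be largely broken, with N3-C8 and C6-C4 well advanced. It guessed a definite length for each of two bonds: a stretched N3-C6 and a contracted N3-C8.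

The calculation takes these distances one at a time. The path starts with an N3-C6 distance of 1.39 Å at the reactant end of the path and then comes to an N3-C6 distance of 1.53 Å at the transition state. The forecast of 1.90 Å for N3-C6 was 0.37 Å too long. Ring closure ends in an N3-C8 distance of 1.36 Å at the product end of the path, and the optimised geometry on the way there has an N3-C8 distance of 1.46 Å at the transition state. The forecast of 1.75 Å for N3-C8 was 0.29 Å too long. For the remaining bond, the calculation shows a C6-C4 distance of 1.83 Å, set against a C6-C4 distance of 1.49 Å at the product end of the path.

Distances alone leave open how far each bond has travelled, and that question calls for a convention. Bond orders are Wiberg bond orders in the IAO basis and charges are IAO charges, at B3LYP-D3(BJ)/def2-SVP. N3-C8 has made 78% of its change in bond order at the transition state, and C6-C4 has made 48% of its change in bond order. For the bond on its way out, N3-C6 has made 33% of its change in bond order. The three forming and breaking bonds have made 53% of their change in bond order on average. The blind forecast that the transition state would be late does not hold: this is a central transition state.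

The details of that structure can now be given. The bond order of N3-C8 at the transition state, 0.87, is larger than that of C6-C4, 0.50. The link between the two cumulene carbons shows C4-C8 with a bond order of 1.15 at the transition state. Along the path the bonds change in one stage. As for sequence, along the path N3-C8 changes before C6-C4, and along the path N3-C8 changes before N3-C6.

What remains is the cost of the whole change. Unless something else is named, an energy here is an electronic energy at ωB97M-V/def2-TZVP on geometries from B3LYP-D3(BJ)/def2-SVP in the gas phase, and a barrier is counted from the minimum at the reactant end of the path. For the overall change the calculation arrives at a reaction energy of 9.5 kcal/mol in electronic energy between the minima at the two ends of the path at ωB97M-V/def2-TZVP//B3LYP-D3(BJ)/def2-SVP in the gas phase. The climb itself comes out as a barrier in electronic energy above the minimum at the reactant end of the path at ωB97M-V/def2-TZVP//B3LYP-D3(BJ)/def2-SVP in the gas phase that comes to 70.1 kcal/mol. The blind forecast of 40.0 kcal/mol for the barrier in electronic energy above the minimum at the reactant end of the path at ωB97M-V/def2-TZVP//B3LYP-D3(BJ)/def2-SVP in the gas phase was 30.1 kcal/mol too low.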